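Exam question: how high is the barrier of the step `COC(OC)[C@H:7]([SiH3:1])[C:3](C)=[O:9]>>COC(OC)/[CH:7]=[C:3](\C)[O:9][SiH3:1]`, and how far does that number differ from level to level?

Answer: Si1-O9 has to form and Si1-C7 has to break. In the reactant Si1 stands on C7, which also carries one hydrogen and the carbon with the two methoxy groups, while C3 bears a methyl group and O9 as a carbonyl oxygen. In the product Si1 stands on O9. C7-C3 rises to a double bond and C3-O9 drops to a single bond. The step drawn here, read from left to right, is a 1,3-shift of a silyl group from carbon to oxygen.

The saddle point and the minima on both sides were optimised at B3LYP-D3(BJ)/def2-SVP, and each further level is a single point on those structures. What does it cost to carry Si1 across to O9, what is the reaction energy of the step, and how large is the shift at each further level? For the energies that answer this, barriers are counted from the reactant at its lowest located minimum; unless something else is named they are given in electronic energy, in the gas phase, at B3LYP-D3(BJ)/def2-SVP.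

On the structures as optimised, the calculation finds a barrier of 31.1 kcal/mol at B3LYP-D3(BJ)/def2-SVP in the gas phase, in electronic energy, above the reactant at its lowest located minimum. For the two ends of the step it has a -4.9 kcal/mol reaction energy at B3LYP-D3(BJ)/def2-SVP in the gas phase, in electronic energy, between the reactant and the product, each at its lowest located minimum.

The next level keeps the functional and changes the basis set. What does that single point say about the saddle point? It comes to a barrier of 28.6 kcal/mol at B3LYP-D3(BJ)/def2-TZVP//B3LYP-D3(BJ)/def2-SVP in the gas phase, in electronic energy, above the reactant at its lowest located minimum. Set against B3LYP-D3(BJ)/def2-SVP, B3LYP-D3(BJ)/def2-TZVP//B3LYP-D3(BJ)/def2-SVP lowers the barrier, counted from the reactant at its lowest located minimum, by 2.5 kcal/mol, both in electronic energy in the gas phase. The two ends of the step now stand at a -8.7 kcal/mol reaction energy at B3LYP-D3(BJ)/def2-TZVP//B3LYP-D3(BJ)/def2-SVP in the gas phase, in electronic energy, between the reactant and the product, each at its lowest located minimum.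

The remaining level keeps that basis set and changes the functional. Its single point on the saddle point gives a barrier of 29.0 kcal/mol at ωB97X-D/def2-TZVP//B3LYP-D3(BJ)/def2-SVP in the gas phase, in electronic energy, above the reactant at its lowest located minimum. Set against B3LYP-D3(BJ)/def2-SVP, ωB97X-D/def2-TZVP//B3LYP-D3(BJ)/def2-SVP lowers the barrier, counted from the reactant at its lowest located minimum, by 2.1 kcal/mol, both in electronic energy in the gas phase. For the two ends of the step, this single point gives a -6.6 kcal/mol reaction energy at ωB97X-D/def2-TZVP//B3LYP-D3(BJ)/def2-SVP in the gas phase, in electronic energy, between the reactant and the product, each at its lowest located minimum.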